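The forecaster thought first about the kind of step in `C1C(C#Cc2nc(c3c(n(c(n3)-c3ccco3)C[C:8]#[CH:1])n2)N)(CCCC1)O.C1(CCCCC1)[N:7]=[N+:6]=[N-:3]>>Nc1c2nc(n(c2nc(C#CC2(O)CCCCC2)n1)C[c:8]1[cH:1][n:7](C2CCCCC2)[n:6][n:3]1)-c1ccco1`. The forecaster was shown the structures, the changing bonds, the method and what was asked, but no number. This is a cycloaddition of an azide to a terminal alkyne that gives the 1,4-triazole.

A sceptic asks what else has to be known before a barrier can be estimated. Are the partners activated in any way? The forecaster judged the alkyne to be unactivated. It reasoned that the methylene group would keep the fused ring system from giving conjugative help and would leave only a mild inductive pull. The forecaster judged the cyclohexyl azide to be an ordinary alkyl azide. It concluded that neither partner was strongly polarised. What, then, would the barrier have to pay for? The forecaster thought that distorting the linear azide and the alkyne would be the main cost. It reasoned that the large substrate could hold the azide through dispersion and weak contacts, and it expected that hold to add to the barrier.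

What about the two forming bonds? The forecaster expected a slight difference between them. It reasoned that N7 had the largest coefficient in the relevant azide orbital, and that the terminal carbon C1 could approach it easily. The forecaster concluded that C1-N7 should be the shorter of the two. It reasoned that C8 bore the methylene substituent, so C8-N3 should be the longer.

Each of these claims needs a number, and each number needs a stated origin. The neural network potential OrbMol v2 supplied the energies and structures. The potential approximates ωB97M-V/def2-TZVPD. A small network trained on related steps at the potential's target DFT level corrected both geometries and energies. Gas-phase electronic energy is meant, counted from the complex of both partners.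

How do the two sides of the step compare in energy? Here the calculation finds an energy change of -74.4 kcal/mol between the minima at either end. And how high is the step itself? The answer is a barrier of 21.2 kcal/mol. The blind guess of 23.0 kcal/mol for the barrier lies 1.8 kcal/mol over the calculated value. A single arrangement and conformer of the partners was followed, and a lower one may exist.

The next thing to pin down is the state of the bonds at the saddle point. GFN2-xTB supplied both the charges and the Wiberg bond orders. The two forming bonds show a C1-N7 bond order of 0.26 at the transition state and a C8-N3 bond order of 0.25. Between the alkyne carbons stands a C1-C8 bond order of 2.60. The azide chain has an N7-N6 bond order of 1.47 and an N6-N3 bond order of 2.10.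

What do the lengths say? As a yardstick, the product has a C1-N7 length of 1.35 Å at the end of the path and C8-N3 at 1.35 Å in the path's last minimum. Now each forming bond on its own. The optimised saddle point has C1-N7 at 2.11 Å. The forecast of 2.10 Å for C1-N7 is 0.01 Å shorter than the calculated value. For the other forming bond, the calculation gives C8-N3 measuring 2.19 Å at the saddle. The guess of 2.24 Å for C8-N3 is 0.05 Å longer than the calculated value.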